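In `[CH3:7][OH:3].C1CC1[N:5]=[CH2:1]>>[CH2:7]=[O:3].C1CC1[NH:5][CH3:1]`, the bonds to be made are H7-C1 and H3-N5, and the bonds to be broken are H7-C7 and O3-H3: hydrogen H7 passes from carbon C7 to carbon C1, and hydrogen H3 passes from oxygen O3 to nitrogen N5. The molecule that gives up both hydrogens is methanol, whose carbon C7 bears three hydrogens, H7 among them, and whose oxygen O3 bears H3. The molecule that takes them up is an imine, with N5 double-bonded to C1. C1 is a methylene end, with two hydrogens as its sole substituents, and N5 carries a cyclopropyl group. That group is a ring of three carbon atoms, attached through one of them. On the methanol side, C7-O3 rises to a double bond, which gives formaldehyde. On the imine side, C1-N5 drops to a single bond, which gives a secondary amine: C1 is now a methyl group, and N5 now bears the former H3. For this reaction's class there is a card (the numbers of one class's reactions, counted together), made from 54 reactions that we computed ourselves; as drawn, each is an uncatalysed transfer of two hydrogens from an alcohol to an imine; without exception they pair an alkanol, a primary alcohol, or a secondary alcohol with a methyl group on the carbinol carbon, with an imine of formaldehyde, an N-methyl aldimine of another aldehyde or an imine of acetone; in all they have 7 to 11 non-hydrogen atoms. Electronic energies throughout, at ωB97M-V/def2-TZVP//B3LYP-D3(BJ)/def2-SVP in the gas phase; barriers are measured from the separated molecules. The card's median barrier is 29.4 kcal/mol, and eight of ten of its barriers lie between 28.1 kcal/mol and 31.3 kcal/mol. As an estimate for a member left out, the median of the others has a mean absolute error of 1.0 kcal/mol; for 85% of the members it lies within two kcal/mol. The card's estimate for this reaction, made without it, comes to 29.4 kcal/mol. 32.1 kcal/mol is the barrier from this reaction's own calculation. Held against the range that eight in ten of the card's barriers fill, this barrier lies over its upper end. The estimate is 2.7 kcal/mol too low; this miss is larger than the card's mean error, 1.0 kcal/mol. At the saddle point, in eight of ten of the card's reactions H7-C1 measures between 1.51 Å and 1.54 Å; the card's estimate is 1.53 Å, the calculated length 1.53 Å; in eight of ten of the card's reactions H3-N5 measures between 1.10 Å and 1.16 Å; the card's estimate is 1.14 Å, the calculated length 1.14 Å; in eight of ten of the card's reactions H7-C7 measures between 1.26 Å and 1.29 Å; the card's estimate is 1.28 Å, the calculated length 1.28 Å; in eight of ten of the card's reactions O3-H3 measures between 1.32 Å and 1.47 Å; the card's estimate is 1.37 Å, the calculated length 1.39 Å.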